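`COC[C:4]1=[CH:7][C:9](=O)[C@@H:6]1[Si](C)(C)C>>COC/[C:4]([CH:7]=[C:9]=O)=[CH:6]\[Si](C)(C)C`

`C[Si](C)(C)[C@@H:6]1[C:9](=O)[CH:7]=[C:4]1C1OCCO1>>C[Si](C)(C)/[CH:6]=[C:4](\C1OCCO1)[CH:7]=[C:9]=O`

Taken from left to right as drawn, each of the two reactions is an electrocyclic ring opening of a cyclobutenone to a vinylketene.

Both reactions share one frame of labelled atoms: a trimethylsilyl group stands on C6 and the carbonyl oxygen on C9, in the methoxymethyl member and in the 1,3-dioxolan-2-yl member alike. The left-hand side of each reaction is a four-membered carbon ring holding a ketone and one ring double bond. Its ring atoms are C4, C7, C9 and C6, with the double bond between C4 and C7. On the right-hand side the ring is gone, and an open chain stands in its place: C9 is the ketene carbon, doubly bonded to C7 and to its oxygen, and C6 is the alkene end on C4. C9-C6 breaks. C4-C6 rises to a double bond, C9-C7 rises to a double bond, and C7-C4 drops to a single bond.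

The one group that is changed stands on C4, an atom whose bonds change, and it stands there on both sides. The methoxymethyl member has it bonded through a methylene carbon that carries the methoxy oxygen. The 1,3-dioxolan-2-yl member has it bonded through a ring carbon that carries two oxygens. These oxygens stand on the attached carbon, off C4 itself.

Reaction energies are ranked with their signs, the more negative being the lower, and not ranked at 1.0 kcal/mol or less apart; either member's reaction energy is a difference between the reactant and the product, each at its lowest located minimum: right-hand side less left-hand side; gas phase and electronic energy are common to the four reaction energies; at neither level is a structure relaxed again: reactants and products stand as optimised at B3LYP-D3(BJ)/def2-SVP.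

At B3LYP/def2-SVP, -4.2 kcal/mol is computed as the reaction energy of the methoxymethyl member, -4.4 kcal/mol as that of the 1,3-dioxolan-2-yl member; neither is named as the lower, since 0.2 kcal/mol is too close to call.

The methoxymethyl member's reaction energy at B3LYP-D3(BJ)/def2-SVP amounts to -3.8 kcal/mol, the 1,3-dioxolan-2-yl member's to -5.1 kcal/mol, so that the 1,3-dioxolan-2-yl member lies 1.3 kcal/mol lower.

The difference, the 1,3-dioxolan-2-yl member's reaction energy less the methoxymethyl member's, is itself a reaction energy: that of a formal exchange, the 1,3-dioxolan-2-yl member's reaction run forwards and the methoxymethyl member's run backwards.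

The shifts from B3LYP/def2-SVP to B3LYP-D3(BJ)/def2-SVP are +0.4 kcal/mol (the methoxymethyl member) and -0.7 kcal/mol (the 1,3-dioxolan-2-yl member); the difference was -0.2 kcal/mol and becomes -1.3 kcal/mol: a change of 1.1 kcal/mol.

In this class, where 350 pairs of 307 reactions are counted, this change of level shifts a reaction energy by 0.6 kcal/mol and the difference within a pair by 0.4 kcal/mol, median sizes; in eight pairs out of ten the difference changes by at most 0.8 kcal/mol; ranking is possible at B3LYP/def2-SVP for 253 pairs: at B3LYP-D3(BJ)/def2-SVP the ranking comes out the same in 238, opposite in none, too close to call in 15; the pairs counted for the class include this pair.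

For one more pair from the class, take the difference at B3LYP-D3(BJ)/def2-SVP to be its value at B3LYP/def2-SVP: within 0.8 kcal/mol of that value eight times out of ten; the ranking is kept in 238 of 253 ranked pairs; for a single reaction energy the median shift is 0.6 kcal/mol: above a difference's 0.4 kcal/mol, yet under twice that; the 0.8 kcal/mol reflects how the differences scatter, not how accurate either level is.

This pair: a change of 1.1 kcal/mol in the difference, outside the 0.8 kcal/mol that covers eight pairs in ten; the call is too close at B3LYP/def2-SVP; at B3LYP-D3(BJ)/def2-SVP the lower reaction energy belongs to the 1,3-dioxolan-2-yl member.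

How often such an estimate holds was counted on some computed cases of the class; for further cases it may hold less often.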